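Start at the reactant end of the path, with both molecules whole and every bond as drawn: `[CH2:4]=[O+:3][O-:5].CO/[CH:8]=[CH:6]/C=O>>CO[C@H:8]1[CH2:4][O:3][O:5][C@@H:6]1C=O`. The step drawn here, read from left to right, is a 1,3-dipolar cycloaddition of a carbonyl oxide to an alkene.

The three-atom partner is `[CH2:4]=[O+:3][O-:5]`, the carbonyl oxide of formaldehyde. Its methylene carbon, C4, is double-bonded to the central oxygen, O3, which carries the formal plus charge, and the terminal oxygen, O5, carries the formal minus charge. C4 bears two hydrogens and no other group.

The alkene is `CO/[CH:8]=[CH:6]/C=O`, an aldehyde with a methoxy group at the other end of its double bond. That double bond joins C8 and C6, and the two groups are drawn trans across it. C8 bears the methoxy group, attached through its oxygen, and one hydrogen. C6 bears the formyl group, attached through its carbon, and one hydrogen. Each alkene carbon therefore has a different group on it: an ether oxygen on C8, a carbonyl carbon on C6.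

Which atom meets which? The drawing pairs them. The methylene carbon C4 goes to the methoxy-bearing carbon C8, and C4-C8 forms as a new carbon-carbon bond. The terminal oxygen O5 goes to the formyl-bearing carbon C6, and O5-C6 forms as a new carbon-oxygen bond. Two bonds form, and the drawing shows none breaking outright. Two drawn double bonds give up their second bond instead: C4-O3 drops to a single bond, and C8-C6 drops to a single bond. O3 and O5 stay joined to each other, and both formal charges are gone from the product.

That product is `CO[C@H:8]1[CH2:4][O:3][O:5][C@@H:6]1C=O`, a five-membered ring of three carbons and two adjacent oxygens, running C4, O3, O5, C6, C8 and back to C4. C4 is now a ring methylene between C8 and O3. C6 holds the ring oxygen O5 and the formyl group, which stays outside the ring as an intact aldehyde. C8 holds the methoxy group, also intact. C6 and C8 are both stereocentres, drawn with defined configuration.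

Between these two ends, the transition state is endo, with the formyl group as reference group, and s-cis at the carbonyl group on C6.

How far a bond has come means the share that it has made of its change in Wiberg bond order between the path's two ends; energies are electronic, at B3LYP-D3(BJ)/def2-SVP, in the gas phase, counted from the complex of the two partners. The barrier comes to 5.4 kcal/mol, the reaction energy to -44.2 kcal/mol. The saddle point has C4-C8 at 2.20 Å (bond order 0.32) and O5-C6 at 2.32 Å (bond order 0.20). At the saddle point the two forming bonds have come 27% of their way on the mean; its class, 105 steps computed alike, has a median of 21%, with eight of ten from 18% to 28%: this step lies at the upper edge of that span, within a point of its end. These steps split at their median reaction energy, -52.4 kcal/mol: the more downhill half has its saddle points at a median of 20%, the other half at 25%: in this class the bonds have come less far at the saddle points of the more downhill steps; this step is of the less downhill half. Its class beside two others computed alike, in the order of their median reaction energies; each gives that median and the median of how far the bonds have come at the saddle points: this step's own class, 105 steps: -52.4 kcal/mol, 21%; 101 steps of the kind a ring closure of an N-acyl nitrile imine to a 1,3,4-oxadiazole: -31.7 kcal/mol, 16%; 495 steps of the kind a cheletropic loss of sulfur dioxide from a 3-sulfolene to a diene: +1.0 kcal/mol, 54%. On a next step of this step's class allow for 7 points to either side of the class's median: eight of ten or more of its steps lie within that; less far the more downhill that next step is. For steps of this kind the more reliable ωB97M-V/def2-TZVP puts the reaction energy about 6 kcal/mol lower than B3LYP-D3(BJ)/def2-SVP does, which would make it about -50 kcal/mol for this step. At ωB97M-V/def2-TZVP the median reaction energy for this step's class would be about -58 kcal/mol in place of -52.4 kcal/mol. At ωB97M-V/def2-TZVP the median reaction energy for the ring closure of an N-acyl nitrile imine to a 1,3,4-oxadiazole would be about -41 kcal/mol in place of -31.7 kcal/mol. At ωB97M-V/def2-TZVP the median reaction energy for the cheletropic loss of sulfur dioxide from a 3-sulfolene to a diene would be about +14 kcal/mol in place of +1.0 kcal/mol.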